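Student: Take `c1csc([C:5]#[CH:8])c1.C[S:3][OH:4]>>C[S@@:3](/[CH:8]=[CH:5]/c1cccs1)=[O:4]`. What has to happen to its bonds, and what does that cost?

Tutor: Two bonds form, C5-H4 and C8-S3, and one breaks, O4-H4. As drawn, from left to right, this step is a syn addition of a sulfenic acid to an alkyne over five centres, giving the vinyl sulfoxide. Partner A is `[CH:8]#[C:5]c1cccs1`, which bears C5 and C8, and partner B is `C[S:3][OH:4]`, which bears S3, O4 and H4.

Now look at what stands around the reacting atoms. C5 carries the thiophene ring, and C8 carries its own hydrogen at the end of the alkyne. S3 carries a methyl group, and O4 is bonded to S3 and to H4. The triple bond C5-C8 is drawn as a double bond in the product, and so is the single bond S3-O4. Those drawings leave several things open. Does the path pass through an intermediate? Does H4 leave O4 and arrive at C5 as one motion? Does sulfur reach C8 in the same stretch of the path?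

Take the course of the reaction to begin with: the path runs in one stage. The saddle point shows C5-H4 at 1.53 Å and C8-S3 at 2.30 Å and O4-H4 at 1.11 Å at the transition state. For the hydrogen, along the path O4-H4 and C5-H4 change together.

How far has each bond travelled by then? By bond order is meant the Wiberg bond order in the IAO basis, by charge the IAO charge, at B3LYP-D3(BJ)/def2-SVP. C5-H4 has made 31% of its change in bond order at the transition state, and O4-H4 has made 32% of its change in bond order. Which of the two new bonds has come further? The bond order of C8-S3 at the transition state, 0.44, is larger than that of C5-H4, 0.29, and C8-S3 has made 49% of its change in bond order at the transition state. Where between the two ends does this point lie? This is an early transition state, with a synchronicity of 0.84 at the transition state.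

Which partner gives electrons on the way there? Partner B has given up 0.23 e of charge at the transition state, and partner A has taken up 0.23 e of charge at the transition state. Which pair of frontier orbitals lies closer? The gap from the HOMO of partner B to the LUMO of partner A at B3LYP-D3(BJ)/def2-SVP, 4.8 eV, is smaller than the gap from the HOMO of partner A to the LUMO of partner B at B3LYP-D3(BJ)/def2-SVP, 6.2 eV.

Now for your second question, the cost. What follows is electronic energy at ωB97M-V/def2-TZVP on geometries from B3LYP-D3(BJ)/def2-SVP in the gas phase, with each barrier counted from the complex of the two partners, wherever nothing else is named. The step has a barrier that comes to 19.1 kcal/mol above the complex of the two partners, in electronic energy at ωB97M-V/def2-TZVP//B3LYP-D3(BJ)/def2-SVP in the gas phase.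

What does it take to bend each partner into shape? The electronic distortion energy of partner A at B3LYP-D3(BJ)/def2-SVP in the gas phase, 18.8 kcal/mol, is larger than that of partner B, 13.3 kcal/mol. Against those costs stands an electronic interaction energy of -24.7 kcal/mol between the two distorted partners at the transition state at B3LYP-D3(BJ)/def2-SVP in the gas phase.

Where does the step end? The calculation arrives at a reaction energy that comes to -26.0 kcal/mol between the minima at the two ends of the path, in electronic energy at ωB97M-V/def2-TZVP//B3LYP-D3(BJ)/def2-SVP in the gas phase.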